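I start with the drawing: `CC/[CH:4]=[N+:2](\C)[CH2-:5].CO[C:6](C)=[CH2:9]>>CC[C@H:4]1[N:2](C)[CH2:5][C@:6](C)(OC)[CH2:9]1`. I take the three-atom partner. N2 stands in the middle, bonded to C4 and C5, and it carries a methyl group and the formal positive charge. C4 carries an ethyl group and one hydrogen. C5 is a methylene end with the formal negative charge. Now the other partner. C6 carries a methoxy group and a methyl group. C9 is a methylene end, joined to C6 by the double bond. As drawn, from left to right, this step is a 1,3-dipolar cycloaddition of an azomethine ylide to an alkene.

Next I read the atoms in the product. C4 now holds C9, C9 holds C6, C6 holds C5, and C5 still holds N2. So C4-C9 forms and C5-C6 forms. That makes two new bonds. C4-N2 drops to a single bond. C9-C6 drops to a single bond. The product as drawn has a ring of five atoms with one nitrogen in it. The ethyl group stays on C4. The methoxy group and the methyl group stay on C6, and both of these carbons are drawn as stereocentres.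

The drawing gives me the bonds and stops there. The energy needs a calculation, and I fix its terms now. Here the level is B3LYP-D3(BJ)/def2-SVP in the gas phase, energies are told in electronic energy and a barrier is measured from the complex of the two partners, save where something else is named. By bond order is meant the Wiberg bond order in the IAO basis, by charge the IAO charge.

The profile comes next. The path runs in one stage. Where does the transition state lie? The transition state is reached at 40% of the stretch of the path in which the bonds change. I look at C4-C9 and C5-C6 there. At 40% of the stretch of the path in which the bonds change, the electronic energy at B3LYP-D3(BJ)/def2-SVP in the gas phase is 7.8 kcal/mol above the complex of the two partners, with C4-C9 at 2.45 Å (bond order 0.26), C5-C6 at 2.43 Å (0.25).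

How high is the barrier? The calculation gives a 7.8 kcal/mol barrier at B3LYP-D3(BJ)/def2-SVP in the gas phase, in electronic energy, above the complex of the two partners. Right beside it stands a 9.5 kcal/mol barrier at ωB97M-V/def2-TZVP//B3LYP-D3(BJ)/def2-SVP in the gas phase, in electronic energy, above the complex of the two partners.

The reacting atoms at this transition state form a ring of five atoms, and the shape is endo, with the methyl group on C6 as the reference group. How far have the two forming bonds come in bond order? The two forming bonds have made 26% of their change in bond order at the transition state, on average: by that measure (under 40% early, over 60% late) it is early; where it lies on the way, in per cent of the stretch, is another measure.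

I take that and move on. Then I look again at C4-C9 and C5-C6 on the other side of the barrier. At 97% of the stretch of the path in which the bonds change, the electronic energy at B3LYP-D3(BJ)/def2-SVP in the gas phase is 36.4 kcal/mol below the complex of the two partners, with C4-C9 at 1.77 Å (bond order 0.91), C5-C6 at 1.68 Å (0.89). At 97% of that stretch the path is not yet at its end: the energy there lies 16.9 kcal/mol above the minimum at the product end of the path. The full path carries a -53.3 kcal/mol reaction energy at B3LYP-D3(BJ)/def2-SVP in the gas phase, in electronic energy, between the minima at the two ends of the path. With the geometries unchanged, a better level, ωB97M-V/def2-TZVP, gives this step a reaction energy of -61.8 kcal/mol.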